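The question is how the step `CC(C)C[S@@H+:5][Si-:1](C)C>>CC(C)C[S:5][SiH:1](C)C` runs from its reactant end to its product end, and how high its barrier is.

The bond Si1-H5 has to form and the bond S5-H5 has to break, so H5 passes from one atom to its neighbour. As drawn, from left to right, this step is a shift of a hydrogen from sulfur to silicon in the Lewis adduct of a silylene with a single thiol molecule, the second half of the insertion into the S-H bond, computed in the gas phase.

In the reactant, S5 carries H5, the isobutyl group and Si1, and it has a formal positive charge. Si1 carries two methyl groups and S5, and it has a formal negative charge. These two formal charges cancel, so the molecule is neutral on both sides of the arrow. In the product, Si1 carries the former H5, both methyl groups and S5, while S5 carries the isobutyl group and Si1, and neither atom has a formal charge. Si1 and S5 are joined by a single bond in both drawings. The isobutyl group is joined to S5 through its methylene carbon, and no bond to carbon forms or breaks as drawn.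

What the drawing leaves open is the energy along the way: the place of the transition state, the height of the barrier, and the energy between the two ends of the path. Throughout, unless something else is named, barriers are counted from the minimum at the reactant end of the path and given in electronic energy, in the gas phase, at B3LYP-D3(BJ)/def2-SVP. Here charges are IAO charges and bond orders are Wiberg bond orders in the IAO basis. The path has a single stage.

The atom to look at is H5, with its distances to S5 and Si1: at 23% of the stretch of the path in which the bonds change, the electronic energy at B3LYP-D3(BJ)/def2-SVP in the gas phase is 7.1 kcal/mol above the minimum at the reactant end of the path, with Si1-H5 at 2.11 Å (bond order 0.14), S5-H5 at 1.39 Å (0.83).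

Where does the transition state lie? 60% of the stretch of the path in which the bonds change lies before the transition state. As a measure from the bonds, early or late is judged here by the bond orders: on average the two forming and breaking bonds have come 54% of their way at the transition state (early under 40%, late over 60%), which makes it central; the place on the way, in per cent of the stretch, is a second measure.

How high is the barrier? The calculation gives a 9.2 kcal/mol barrier at B3LYP-D3(BJ)/def2-SVP in the gas phase, in electronic energy, above the minimum at the reactant end of the path. Beside it stands a 12.6 kcal/mol barrier at ωB97M-V/def2-TZVP//B3LYP-D3(BJ)/def2-SVP in the gas phase, in electronic energy, above the minimum at the reactant end of the path.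

On the far side of the transition state, look again at H5 between S5 and Si1: at 78% of the stretch of the path in which the bonds change, the electronic energy at B3LYP-D3(BJ)/def2-SVP in the gas phase is 7.0 kcal/mol above the minimum at the reactant end of the path, with Si1-H5 at 1.57 Å (bond order 0.71), S5-H5 at 1.81 Å (0.24). The path goes on beyond the point at 78% of that stretch: the energy there is still 59.6 kcal/mol above the minimum at the product end of the path. For the step as drawn, the calculation gives a -52.6 kcal/mol reaction energy at B3LYP-D3(BJ)/def2-SVP in the gas phase, in electronic energy, between the minima at the two ends of the path.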